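The forecaster reasoned from the drawing `C/[N+:5]([CH2-:7])=[CH:6]/C.C[C:4](C)=[CH:1][N+](=O)[O-]>>C[N:5]1[CH2:7][C@H:1]([N+](=O)[O-])[C:4](C)(C)[C@@H:6]1C` that the two ends of the dipole would close in different ways. The step drawn here, read from left to right, is a 1,3-dipolar cycloaddition of an azomethine ylide to an alkene. Partner A is `[CH2-:7]/[N+:5](C)=[CH:6]\C`, which bears N5, C6 and C7, and partner B is `C[C:4](C)=[CH:1][N+](=O)[O-]`, which bears C1 and C4.

Two bonds form in this step, C6-C4 and C7-C1, and the product carries a five-membered ring made of N5, C7, C1, C4 and C6. In partner A as drawn, N5 bears a methyl group and a positive formal charge, C7 is an unsubstituted methylene end with the negative formal charge, and C6 bears one methyl group. On partner B, C1 bears the nitro group and C4 bears two methyl groups. C6-N5 drops to a single bond, and C4-C1 drops to a single bond in the same step.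

The forecaster reasoned that C7 would carry most of the negative charge, and mistook C1 for the electron-poor end of the alkene, which is in fact C4, the carbon β to the nitro group. On that premise the pairing of C7 with C1 should lead, so C7-C1 should have closed a good way at the transition state. The forecaster reasoned that the methyl groups on C6 and C4 would handicap the other pairing. Closing C6-C4 would create a quaternary centre beside a tertiary one, so this bond should stay well behind C7-C1. The forecaster expected an early transition state with the ring still open between C6 and C4. It judged the addition intrinsically facile because two strong single bonds would replace two weaker pi systems. The two methyl groups on C4 should add to the cost, while, on the same mistaken view of the alkene's polarity, the nitro group should compensate by making C1 receptive. The forecaster judged the barrier above the complex from these two effects.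

The calculation can now be read item by item, beginning with the geometry. It locates a transition state with a single imaginary frequency of 221i cm-1, and the path has a single stage. This is the exo transition state, and its reacting atoms form a ring of five atoms. C6-C4 makes up 76% of the stretching of the two forming bonds in the imaginary mode, and C7-C1 makes up 24% of the stretching of the two forming bonds in the imaginary mode.

The optimised saddle point has C6-C4 measuring 2.42 Å at the transition state. The forecast of 2.55 Å for C6-C4 turned out 0.13 Å too long, which counts as a hit. Across the other pair of atoms stands C7-C1 measuring 2.65 Å. The forecast of 2.10 Å for C7-C1 turned out 0.55 Å too short. For scale, the ring at the close of the step has C6-C4 measuring 1.57 Å at the product end of the path and C7-C1 measuring 1.52 Å.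

Lengths give one view of the saddle point, and electron sharing gives another. The bond orders are of Wiberg's kind, in the IAO basis, at B3LYP-D3(BJ)/def2-SVP. On this measure the two forming bonds show a bond order of 0.26 for C6-C4 at the transition state and a bond order of 0.16 for C7-C1. Within the partners the same structure has a bond order of 1.28 for C6-N5, a bond order of 1.39 for C7-N5 and a bond order of 1.51 for C4-C1. C6-C4 has made 23% of its change in bond order, and C7-C1 has made 13% of its change in bond order. The blind forecast that C7-C1 would lead does not hold: C6-C4 is the bond ahead. On average the two forming bonds stand at 18% of their change in bond order. The blind forecast that the transition state would be early holds: this is an early transition state.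

The partners themselves can be compared through their frontier orbitals, with the HOMO of partner A at -4.1 eV at B3LYP-D3(BJ)/def2-SVP and the LUMO of partner B at -2.3 eV at B3LYP-D3(BJ)/def2-SVP. The gap from the HOMO of partner A to the LUMO of partner B at B3LYP-D3(BJ)/def2-SVP, 1.8 eV, is smaller than the gap from the HOMO of partner B to the LUMO of partner A at B3LYP-D3(BJ)/def2-SVP, 7.9 eV.

Energies come next. The level is ωB97M-V/def2-TZVP//B3LYP-D3(BJ)/def2-SVP in the gas phase, the energies are given in electronic energy and a barrier is counted from the complex of the two partners, unless something else is named. The cost of bringing each partner to its shape at the saddle point is its distortion. The electronic distortion energy of partner A at B3LYP-D3(BJ)/def2-SVP in the gas phase, 5.9 kcal/mol, is smaller than that of partner B, 8.2 kcal/mol. Set against that distortion is an electronic interaction energy of -21.4 kcal/mol between the two distorted partners at the transition state at B3LYP-D3(BJ)/def2-SVP in the gas phase. The step as a whole comes to a -62.7 kcal/mol reaction energy in electronic energy between the minima at the two ends of the path at ωB97M-V/def2-TZVP//B3LYP-D3(BJ)/def2-SVP in the gas phase. Last comes the height of the saddle point, a barrier that comes to 3.5 kcal/mol in electronic energy above the complex of the two partners at ωB97M-V/def2-TZVP//B3LYP-D3(BJ)/def2-SVP in the gas phase. The blind forecast of 11.0 kcal/mol for the barrier in electronic energy above the complex of the two partners at ωB97M-V/def2-TZVP//B3LYP-D3(BJ)/def2-SVP in the gas phase turned out 7.5 kcal/mol too high.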